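The bonds to make and break, by atom label, can be read straight from the drawing: `CC(C)[Se:6]C.C[C:8](=[O:3])[O:4][OH:2]>>CC(C)[Se@:6](C)=[O:2].C[C:8]([OH:3])=[O:4]`. The step drawn here, read from left to right, is an oxidation of a selenide to the selenoxide by a peracid. Se6-O2 forms, H2-O3 forms, O2-H2 breaks and O2-O4 breaks. Two molecules stand on each side. The selenide on the left is isopropyl methyl selenide, `C[Se:6]C(C)C`, where Se6 carries a methyl group and an isopropyl group and has no bond to oxygen. Its partner is peracetic acid, `C[C:8](=[O:3])[O:4][OH:2]`: C8 carries a methyl group, a double bond to O3 and a single bond to O4, and O4 is joined to O2, which bears H2. On the right stands the selenoxide, `CC(C)[Se@:6](C)=[O:2]`, with O2 drawn double-bonded to Se6 and a defined configuration drawn at Se6. Beside it stands acetic acid, `C[C:8](=[O:4])[OH:3]`. O2 passes from O4 to Se6, and H2 passes from O2 to O3. O4-C8 rises to a double bond, and C8-O3 drops to a single bond. O4 now has C8 as its one neighbour, and O3 sits between C8 and H2. Both levels are run on one set of geometries, from B3LYP-D3(BJ)/def2-SVP; electronic energies in the gas phase are used throughout; by reaction energy is meant the difference between the separate, relaxed molecules of the two sides. This step's reaction energy reads -24.5 kcal/mol at B3LYP/def2-SVP and -25.8 kcal/mol at B3LYP-D3(BJ)/def2-SVP, a shift of -1.3 kcal/mol. Within the class, over 36 counted steps, the median shift is -1.0 kcal/mol and eight of ten fall between -1.5 kcal/mol and -0.8 kcal/mol; this step is among those counted and lies inside that span. For a further step in this class, take 1.0 kcal/mol off the value at B3LYP/def2-SVP, and the result estimates that step's reaction energy at B3LYP-D3(BJ)/def2-SVP; 0.5 kcal/mol is the margin, that span's farthest reach from its median; such a margin covers the move from one level to the other and says nothing of the error left at the second. For this step the rule yields -24.5 kcal/mol less 1.0 kcal/mol, that is -25.5 kcal/mol; at B3LYP-D3(BJ)/def2-SVP the calculation gives -25.8 kcal/mol, 0.3 kcal/mol away, inside the margin.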